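What gap do two kinds of calculation leave between their barriers for the step `C[B:6](C)[CH2:4]/[CH:1]=[CH:9]\c1ccc(C#N)cc1>>C[B:6](C)[C@@H:9](c1ccc(C#N)cc1)[CH:1]=[CH2:4]`, and what is to be allowed for on a next step of its class?

The boron atom B6 carries two methyl groups and the methylene carbon C4, three carbon substituents in all, and it is neutral with no fourth group on it. C4 bears two hydrogens besides B6 and is joined by a single bond to C1. C1 bears one hydrogen and is double-bonded to C9. C9 bears one hydrogen and a benzene ring, and that ring carries a cyano group para to C9. The double bond C1-C9 is drawn cis, with C4 and the benzene ring on the same side of it. The reactant has no stereocentre as drawn.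

As drawn, from left to right, this step is a 1,3-borotropic shift of an allylboron compound.

The reacting atoms are B6 and the three-carbon chain C4, C1, C9, and boron passes from one end of that chain to the other. B6-C9 forms, a new bond from boron to the carbon that holds the benzene ring. B6-C4 breaks. One bond forms and one breaks, both at B6. C4-C1 rises to a double bond. C1-C9 drops to a single bond. The two methyl groups stay on B6, and the cyano group stays on its ring. New in the product are a terminal vinyl group, with C4 as its methylene end, and a stereocentre at C9, drawn with one configuration, which now bears B6, one hydrogen, C1 and the benzene ring.

Geometries from B3LYP-D3(BJ)/def2-SVP; on them electronic energies in the gas phase, barriers from the reactant at its lowest located minimum.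

At B3LYP/def2-SVP this step's barrier is 18.8 kcal/mol, at B3LYP-D3(BJ)/def2-SVP 16.7 kcal/mol: a move by -2.1 kcal/mol.

In its class, 49 steps computed alike, the same change comes to -2.5 kcal/mol in the median and to between -3.0 kcal/mol and -1.6 kcal/mol in eight of ten: this step lies inside that span.

What to allow for on a next step of this class computed alike: 0.9 kcal/mol around the barrier at B3LYP/def2-SVP with the class's median added, as in eight of ten or more of these steps.

On this step itself 18.8 kcal/mol with the median added gives 16.3 kcal/mol, 0.4 kcal/mol from the 16.7 kcal/mol at B3LYP-D3(BJ)/def2-SVP: within that allowance; with nothing added the two barriers lie 2.1 kcal/mol apart; this step is itself among the 49 steps counted.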